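Take the structures as drawn, and start with the groups on the reacting atoms: `FC(F)(F)/[C:6]([CH:4]=[CH2:8])=[CH:3]\COC/[CH:5]=[CH:2]/F>>FC(F)(F)[C:6]1=[CH:4][CH2:8][C@H:2](F)[C@H:5]2COC[C@@H:3]12`. The trifluoromethyl group sits on C6, and a fluorine sits on C2. What links the two reacting parts? C3 and C5 are tied together by a methylene, an ether oxygen and a second methylene. C8-C2 forms and C3-C5 forms, so two bonds form. C4-C6 rises to a double bond, while C8-C4, C6-C3 and C2-C5 each drop to a single bond. The product as drawn holds a six-membered ring fused to a five-membered ring that contains the oxygen.

As drawn, from left to right, this step is an intramolecular Diels-Alder reaction.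

What would you expect from the structures alone? The forecaster reasoned that the trifluoromethyl group would withdraw electron density from the diene. It expected the fluorine to leave the alkene short of a strongly electron-poor partner. The forecaster concluded that polarisation would do little for the barrier, and it expected bond reorganisation to set most of it. For the overall energy, the forecaster reasoned that trading two pi bonds for two sigma bonds should be strongly downhill. It expected the fluorine's move to a tetrahedral carbon to add a little, and it expected the fused framework to give some back.

Now fix the convention: unless something else is named, barriers are counted from the reactant at its lowest located minimum and given in electronic energy, in the gas phase, at ωB97M-V/def2-TZVP//B3LYP-D3(BJ)/def2-SVP. How high is the climb? The calculation arrives at a 26.4 kcal/mol barrier at ωB97M-V/def2-TZVP//B3LYP-D3(BJ)/def2-SVP in the gas phase, in electronic energy, above the reactant at its lowest located minimum. On the height of that climb, the blind forecast of 25.0 kcal/mol for the barrier in electronic energy above the reactant at its lowest located minimum at ωB97M-V/def2-TZVP//B3LYP-D3(BJ)/def2-SVP in the gas phase lies 1.4 kcal/mol under the calculated value and counts as a hit.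

Now go through the kinds of energy. With zero-point energy you reach a 26.8 kcal/mol barrier at ωB97M-V/def2-TZVP//B3LYP-D3(BJ)/def2-SVP in the gas phase, in electronic energy with zero-point energy, above the reactant at its lowest located minimum. Enthalpy gives a 25.6 kcal/mol barrier at ωB97M-V/def2-TZVP//B3LYP-D3(BJ)/def2-SVP in the gas phase, in enthalpy, above the reactant at its lowest located minimum. Harmonic free energy stands at a 29.1 kcal/mol barrier at ωB97M-V/def2-TZVP//B3LYP-D3(BJ)/def2-SVP in the gas phase, in free energy (harmonic, 1 atm), above the reactant at its lowest located minimum. And with the low modes treated after Grimme? You get a 28.3 kcal/mol barrier at ωB97M-V/def2-TZVP//B3LYP-D3(BJ)/def2-SVP in the gas phase, in free energy (low modes after Grimme, 1 atm), above the reactant at its lowest located minimum.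

The standard state of a free energy names the reference, a pressure or a concentration of each species, at which that free energy is counted. On the molar standard state, the harmonic treatment gives a 29.1 kcal/mol barrier at ωB97M-V/def2-TZVP//B3LYP-D3(BJ)/def2-SVP in the gas phase, in free energy (harmonic, 1 M), above the reactant at its lowest located minimum. The treatment after Grimme, on that same standard state, gives a 28.3 kcal/mol barrier at ωB97M-V/def2-TZVP//B3LYP-D3(BJ)/def2-SVP in the gas phase, in free energy (low modes after Grimme, 1 M), above the reactant at its lowest located minimum.

From where do you count? The other starting point is the end of the path itself, and there the calculation has a 26.4 kcal/mol barrier at ωB97M-V/def2-TZVP//B3LYP-D3(BJ)/def2-SVP in the gas phase, in electronic energy, above the minimum at the reactant end of the path.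

Where does the step lead? The path ends at a reaction energy of -43.1 kcal/mol at ωB97M-V/def2-TZVP//B3LYP-D3(BJ)/def2-SVP in the gas phase, in electronic energy, between the minima at the two ends of the path. The geometry method has a reaction energy of -38.7 kcal/mol at B3LYP-D3(BJ)/def2-SVP in the gas phase, in electronic energy, between the minima at the two ends of the path. The other count comes to a reaction energy of -49.5 kcal/mol at ωB97M-V/def2-TZVP//B3LYP-D3(BJ)/def2-SVP in the gas phase, in electronic energy, between the reactant and the product, each at its lowest located minimum. The blind forecast of -32.0 kcal/mol for the reaction energy in electronic energy between the reactant and the product, each at its lowest located minimum at ωB97M-V/def2-TZVP//B3LYP-D3(BJ)/def2-SVP in the gas phase lies 17.5 kcal/mol over the calculated value.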